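`C/[CH:3]=[CH:4]/[CH2:1][O:7]/[CH:6]=[CH:9]/c1ccncc1>>C[C@H:3]([CH:4]=[CH2:1])[C@@H:9](c1ccncc1)[CH:6]=[O:7]`

`C/[CH:3]=[CH:4]/[CH2:1][O:7]/[CH:6]=[CH:9]/C1CC1>>C[C@H:3]([CH:4]=[CH2:1])[C@@H:9](C1CC1)[CH:6]=[O:7]`

Taken from left to right as drawn, the one reaction is a Claisen-type [3,3]-sigmatropic rearrangement of an allyl vinyl or allyl aryl ether, sulfide or amine and so is the other.

One change separates the two structures: the group on C9, a 4-pyridyl group in the 4-pyridyl member and a cyclopropyl group in the cyclopropyl member. On the left-hand side, each member is an open-chain ether. O7 links C1, the methylene end of a butenyl chain with a double bond between C3 and C4 and a methyl group on C3, to C6 of a vinyl unit, which has a double bond between C6 and C9. On the right-hand side, each member is an open-chain aldehyde, with C6 as the aldehyde carbon and a terminal vinyl group, C4 and C1, on C3. Bond changes to remember, the same for both members: C9-C3 forms and O7-C1 breaks. C6-O7 rises to a double bond, and so does C1-C4. C9-C6 drops to a single bond, and so does C4-C3. The varied group is attached directly to C9 on both sides, so it sits on an atom whose bonds change. On the left-hand side, C9 is the vinyl carbon with no bond to O7. On the right-hand side, C9 carries the new bond to C3 and stands next to C6.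

Lower means more negative or less positive, and a lower member is named only where the two differ by more than 1.0 kcal/mol; only the kind of energy changes; level and medium stay B3LYP-D3(BJ)/def2-SVP and the gas phase; the four numbers rest on the structures optimised at B3LYP-D3(BJ)/def2-SVP, on which the harmonic frequencies are computed at the same level; one definition serves both members: right-hand side less left-hand side, taken between the reactant and the product, each at its lowest located minimum; each free energy is that of ideal gases at 1 atm and 298.15 K.

For the reaction energy in electronic energy the calculation returns -9.7 kcal/mol for the 4-pyridyl member and -13.4 kcal/mol for the cyclopropyl member: the cyclopropyl member is lower in reaction energy by 3.7 kcal/mol.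

The 4-pyridyl member's reaction energy in free energy amounts to -9.4 kcal/mol, the cyclopropyl member's to -13.0 kcal/mol; the two differ by 3.6 kcal/mol, with the cyclopropyl member the lower.

Subtracting the 4-pyridyl member's reaction energy from the cyclopropyl member's gives the energy of a formal exchange: the cyclopropyl member's reaction forwards, the 4-pyridyl member's backwards.

The shifts from electronic energy to free energy are +0.3 kcal/mol (the 4-pyridyl member) and +0.4 kcal/mol (the cyclopropyl member); the difference was -3.7 kcal/mol and becomes -3.6 kcal/mol: a change of 0.1 kcal/mol.

For 1,477 pairs from 1,515 reactions of the class, this change of the kind of energy shifts a reaction energy by 0.7 kcal/mol and the difference within a pair by 0.6 kcal/mol, median sizes; in eight pairs out of ten the difference changes by at most 1.2 kcal/mol; a lower member can be named in electronic energy in 1,083 pairs: in free energy the same member is lower in 939, the other in none, and the call is too close in 144; this pair was itself counted.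

On a further pair from this class, the difference in electronic energy serves as the estimate in free energy, to within 1.2 kcal/mol eight times out of ten; the ranking is kept in 939 of 1,083 ranked pairs; single reaction energies are shifted more, but less than twice as much: 0.7 kcal/mol against 0.6 kcal/mol in the median; whether the harmonic treatment is right in itself, these counts do not say.

For this pair the rule is off by 0.1 kcal/mol, a miss within the 1.2 kcal/mol that covers eight pairs in ten; the cyclopropyl member stays the lower member, in electronic energy and in free energy.

How often such an estimate holds was counted on some computed cases of the class; for further cases it may hold less often.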